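`Fc1cccc([C:10]([CH:8]=[C:6]=[O:7])=[O:2])c1.C[C:1]#[C:9]C`

Two bonds have to be made, O2-C1 and C6-C9, in the reaction `Fc1cccc([C:10]([CH:8]=[C:6]=[O:7])=[O:2])c1.C[C:1]#[C:9]C>>C[c:1]1[o:2][c:10](-c2cccc(F)c2)[cH:8][c:6](=[O:7])[c:9]1C`; the other changes are shifts between single, double and triple bonds among the same atoms. The step drawn here, read from left to right, is a [4+2] cycloaddition of an alpha-oxoketene with an alkyne to a 4H-pyran-4-one.

The alpha-oxoketene `[O:7]=[C:6]=[CH:8][C:10](=[O:2])c1cccc(F)c1` carries a fluorinated phenyl ring on C10, a carbonyl carbon double-bonded to O2. C10 is also bonded to C8, which bears one hydrogen and is double-bonded to C6. C6 is in turn double-bonded to O7. This gives a chain of four atoms, O2, C10, C8 and C6, with O2 and C6 as its two ends. The alkyne `C[C:1]#[C:9]C` has C1 and C9 joined by a triple bond, and each of these carbons bears a methyl group. O2 has to reach C1, and C6 has to reach C9.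

The product `C[c:1]1[o:2][c:10](-c2cccc(F)c2)[cH:8][c:6](=[O:7])[c:9]1C` holds a six-membered ring with one oxygen atom. Its drawing places a methyl group on each of two neighbouring ring carbons, the fluorinated phenyl ring on a carbon next to the ring oxygen, and the carbonyl group opposite that oxygen. In this drawing C10-C8 rises to a double bond, while O2-C10 and C8-C6 each drop to a single bond. C1-C9, a triple bond in the alkyne, stands as a double bond in the product. O7-C6 is drawn double on both sides.

For the calculation of this path, the level is B3LYP-D3(BJ)/def2-SVP in the gas phase and the energies are given in electronic energy, unless something else is named; a barrier is counted from the complex of the two partners. Further, by bond order is meant the Wiberg bond order in the IAO basis, by charge the IAO charge. The pairs to look at are C6 with C9 and O2 with C1: at 26% of the stretch of the path in which the bonds change the electronic energy at B3LYP-D3(BJ)/def2-SVP in the gas phase is 19.9 kcal/mol above the complex of the two partners, with O2-C1 at 2.45 Å (bond order 0.06), C6-C9 at 2.03 Å (0.33).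

Where along the stretch does the saddle point sit? The transition state comes at 35% of the stretch of the path in which the bonds change. The two forming bonds have made 28% of their change in bond order at the transition state, on average: by that measure (under 40% early, over 60% late) it is early; where it lies on the way, in per cent of the stretch, is another measure.

How high is this transition state? The calculation gives a barrier in electronic energy above the complex of the two partners at B3LYP-D3(BJ)/def2-SVP in the gas phase that comes to 20.8 kcal/mol; beside it stands a barrier in electronic energy above the complex of the two partners at ωB97M-V/def2-TZVP//B3LYP-D3(BJ)/def2-SVP in the gas phase that comes to 26.7 kcal/mol. The path runs in one stage.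

Do C6-C9 and O2-C1 change together or one after the other? Along the path O2-C1 lags behind C6-C9. At the transition state, C6-C9 is further along than O2-C1. In terms of position on the path, C6-C9 reaches half of its change at 38% of the stretch of the path in which the bonds change, while O2-C1 reaches half of its change at 68% of that stretch.

The pair O2 and C1, which closes the ring, is the one to read now, beside C6 and C9: at 76% of the stretch of the path in which the bonds change the electronic energy at B3LYP-D3(BJ)/def2-SVP in the gas phase is 4.0 kcal/mol above the complex of the two partners, with O2-C1 at 1.83 Å (bond order 0.66), C6-C9 at 1.54 Å (0.91). At 76% of that stretch the path is not yet at its end: the energy there lies 57.6 kcal/mol above the minimum at the product end of the path. The step comes with a reaction energy of -53.6 kcal/mol in electronic energy between the minima at the two ends of the path at B3LYP-D3(BJ)/def2-SVP in the gas phase.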